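Which groups sit on the reacting atoms in `CC(=O)N(C)[C@@H]1C[C@@H:4]2[C:2](=O)[O:9][C@H:3]1[CH:5]=[CH:6]2>>O=[C:2]=[O:9].CC(=O)N(C)[C@@H]1C[CH:4]=[CH:6][CH:5]=[CH:3]1`? C2 is the lactone carbonyl carbon, bonded to C4 and to O9, and O9 is bonded in turn to C3. C3 also has as neighbour the ring carbon that carries the amide nitrogen, and C4 has a methylene carbon as neighbour. The double bond C6-C5 links C3 and C4.

As drawn, from left to right, this step is a retro-Diels-Alder loss of carbon dioxide from the bicyclic adduct of a 2-pyrone and an alkene.

What must change? C4-C2 and C3-O9 break. C4-C6 and C5-C3 each rise to a double bond, C6-C5 drops to a single bond, and O9-C2 rises to a double bond.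

What could be said of the energy from the drawing alone? The forecaster reasoned that delocalisation in the transition state and a very stable leaving fragment should ease the climb. It reasoned that a new alkene pi bond, a strong carbonyl pi bond and a conjugated diene should outweigh the two sigma bonds lost, and that the products should lie below the reactant.

Before any number can be trusted, its terms have to be fixed: energies are given in electronic energy at ωB97M-V/def2-TZVP//B3LYP-D3(BJ)/def2-SVP in the gas phase, unless something else is named, and a barrier is counted from the reactant at its lowest located minimum. How high, then, is the saddle point? The calculation finds a barrier of 40.2 kcal/mol in electronic energy above the reactant at its lowest located minimum at ωB97M-V/def2-TZVP//B3LYP-D3(BJ)/def2-SVP in the gas phase. The blind forecast of 33.0 kcal/mol for the barrier in electronic energy above the reactant at its lowest located minimum at ωB97M-V/def2-TZVP//B3LYP-D3(BJ)/def2-SVP in the gas phase was 7.2 kcal/mol too low.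

But is a bare electronic energy the quantity to quote? Zero-point energy leaves a barrier of 37.5 kcal/mol in electronic energy with zero-point energy above the reactant at its lowest located minimum at ωB97M-V/def2-TZVP//B3LYP-D3(BJ)/def2-SVP in the gas phase. Enthalpy gives a barrier of 37.9 kcal/mol in enthalpy above the reactant at its lowest located minimum at ωB97M-V/def2-TZVP//B3LYP-D3(BJ)/def2-SVP in the gas phase. Free energy brings a barrier of 37.1 kcal/mol in free energy (low modes after Grimme, 1 atm) above the reactant at its lowest located minimum at ωB97M-V/def2-TZVP//B3LYP-D3(BJ)/def2-SVP in the gas phase.

And what of the reference state? For dissolved species the standard state of a free energy is a fixed concentration, the reference amount per litre at which each species is counted. On that footing the calculation has a barrier of 37.1 kcal/mol in free energy (low modes after Grimme, 1 M) above the reactant at its lowest located minimum at ωB97M-V/def2-TZVP//B3LYP-D3(BJ)/def2-SVP in the gas phase.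

How much hangs on the method, with the geometries left alone? The barrier in electronic energy above the reactant at its lowest located minimum in the gas phase, always with the saddle point and the minima on both sides as optimised at B3LYP-D3(BJ)/def2-SVP, comes to 32.3 kcal/mol at B3LYP-D3(BJ)/def2-SVP, 40.8 kcal/mol at M06-2X/6-311+G(d,p), 41.3 kcal/mol at M06-2X/def2-TZVP, 36.4 kcal/mol at PBE0-D3(BJ)/def2-TZVP and 40.2 kcal/mol at ωB97M-V/def2-TZVP.

Does a surrounding continuum move the saddle point? Going from the gas phase to a conductor-like polarizable continuum model of acetonitrile at B3LYP-D3(BJ)/def2-SVP, in electronic energy, lowers the barrier, counted from the reactant at its lowest located minimum, by 1.9 kcal/mol. For the other solvent, going from the gas phase to a conductor-like polarizable continuum model of toluene at B3LYP-D3(BJ)/def2-SVP, in electronic energy, moves the barrier, counted from the reactant at its lowest located minimum, by 0.9 kcal/mol, which counts as about the same.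

Where does the step lead? The path closes with a reaction energy in electronic energy between the minima at the two ends of the path at ωB97M-V/def2-TZVP//B3LYP-D3(BJ)/def2-SVP in the gas phase that comes to -5.6 kcal/mol. The blind forecast of -10.0 kcal/mol for the reaction energy in electronic energy between the separate, relaxed molecules of the two sides at ωB97M-V/def2-TZVP//B3LYP-D3(BJ)/def2-SVP in the gas phase was 7.3 kcal/mol too low.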